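In the reaction `O[c:1]1[nH][cH:4][cH:8][cH:9]1>>O[C@@:1]12N[C@@H:4]1[CH:8]=[CH:9]2`, C1 carries a hydroxyl group and is bonded to the ring nitrogen, and C4 carries one hydrogen and is bonded to that same nitrogen. The bonds that change in this step: a carbon-carbon bond forms, an aromatic carbon-carbon bond becomes a double bond, two aromatic carbon-carbon bonds become single bonds and two aromatic carbon-nitrogen bonds become single bonds; the members of its class, steps that start from one molecule, drawn from two public data sets and recomputed here, share this pattern. The sorting looks at the changing bonds and at which of them share an atom, at nothing beyond in the molecule; the members hold up to 9 non-hydrogen atoms. The reactant is a pyrrole, a five-membered ring of four carbons and one nitrogen, with its hydroxyl group on a ring carbon. C1, C9, C8 and C4 form an unbroken chain, and the nitrogen, which bears one hydrogen, links C4 back to C1. C9 and C8 each carry one hydrogen and no other group. Written with localised bonds, the ring has double bonds at C1-C9 and C8-C4 and a single bond at C9-C8. C1 and C4 share no bond in the reactant. The step is an isomerisation, with one molecule on each side and the same atoms in both. C1-C4 forms between the two carbons attached to the nitrogen. C1-C9 drops to a single bond, C8-C4 drops to a single bond, and C9-C8 rises to a double bond. The product is bicyclic: the new bond is shared by a three-membered ring of C1, C4 and the nitrogen and a four-membered ring of C1, C9, C8 and C4. C1 now bears the hydroxyl group, the nitrogen, C4 and C9, while C4 bears one hydrogen, the nitrogen, C1 and C8, and both are drawn as stereocentres. B3LYP-D3(BJ)/def2-SVP for energies, geometries and harmonic frequencies alike, an ideal gas at 298.15 K and 1 atm; in this class one molecule passes through the saddle point, and barriers count from the minimum at the reactant end of the path. Zero-point energy, thermal enthalpy and entropy all change on the way up; the first two changes, and minus the temperature times the third, make the electronic barrier a free energy of activation. For this step the calculation gives 99.9 kcal/mol in electronic energy and 97.2 kcal/mol in free energy: its correction is -2.7 kcal/mol. 58 steps counted for the class: a median correction of -1.8 kcal/mol, four in five between -2.8 kcal/mol and -0.9 kcal/mol; this step's correction lies inside that range. A margin of 1.0 kcal/mol around the electronic barrier less 1.8 kcal/mol took in at least four in five of these steps: keep it for a further step. Checked on this step itself: 98.1 kcal/mol from the rule, 97.2 kcal/mol from the calculation, a distance of 0.9 kcal/mol, inside the margin.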